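`CC(C)(C)[C:3]([CH:4]=[CH2:2])=[CH2:8].N#C[C:6]#[CH:5]>>CC(C)(C)[C:3]1=[CH:4][CH2:2][C:6](C#N)=[CH:5][CH2:8]1`

`CC(=O)O[C:3]([CH:4]=[CH2:2])=[CH2:8].N#C[C:6]#[CH:5]>>CC(=O)O[C:3]1=[CH:4][CH2:2][C:6](C#N)=[CH:5][CH2:8]1`

As drawn, from left to right, either reaction is a Diels-Alder reaction with an alkyne as the dienophile.

The tert-butyl member and the acetoxy member share one dienophile and one diene skeleton. The dienophile is a terminal alkyne with the triple bond C6-C5: C5 carries hydrogen and C6 carries the cyano group. The diene is a chain of four carbons, C2, C4, C3 and C8, with the double bonds C2-C4 and C3-C8; C2 and C8 are its methylene ends. In both reactions two bonds form in the same step, C2-C6 and C8-C5, and no bond is drawn as breaking. C2-C4 and C3-C8 drop to single bonds, C4-C3 rises to a double bond, and C6-C5 drops to a double bond. The one group that is changed sits on C3: a tert-butyl group, joined through its quaternary carbon, in the tert-butyl member, and an acetoxy group, joined through its ester oxygen, in the acetoxy member. C3 forms no new bond; it is an inner carbon of the diene, next to C8, which gains the bond to C5. Each product is a six-membered ring with the double bonds C4-C3 and C6-C5, holding the varied group on C3 and the cyano group on C6, opposite each other across the ring.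

The barriers are given in electronic energy, in the gas phase; no lower barrier is named where the two lie within 1.0 kcal/mol; for either member a barrier is the height above the separated molecules; the energies at both levels rest on the geometries optimised at B3LYP-D3(BJ)/def2-SVP.

At B3LYP-D3(BJ)/def2-SVP, the tert-butyl member has a barrier of 10.3 kcal/mol and the acetoxy member one of 12.4 kcal/mol: the tert-butyl member has the lower barrier, by 2.1 kcal/mol.

The barriers at B3LYP-D3(BJ)/def2-TZVP are 12.8 kcal/mol for the tert-butyl member and 14.4 kcal/mol for the acetoxy member; the gap is 1.6 kcal/mol, and the lower barrier is the tert-butyl member's.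

The barriers move by +2.5 kcal/mol for the tert-butyl member and by +2.0 kcal/mol for the acetoxy member between B3LYP-D3(BJ)/def2-SVP and B3LYP-D3(BJ)/def2-TZVP; with its sign, as the acetoxy member's barrier less the tert-butyl member's, the gap reads +2.1 kcal/mol and then +1.6 kcal/mol: a move of 0.5 kcal/mol.

Across 97 counted pairs of 133 reactions in this class, the same change of level moves a barrier by 2.6 kcal/mol in the median and a pair's gap by 0.2 kcal/mol, sizes without sign; eight of ten gaps move by 0.5 kcal/mol or less; 62 of the pairs have a gap that is called at B3LYP-D3(BJ)/def2-SVP: at B3LYP-D3(BJ)/def2-TZVP the order is kept in 56 of these, turned round in none and too close to call in 6; this pair is one of those counted.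

When a further pair of the class is taken up, carry the gap over from B3LYP-D3(BJ)/def2-SVP to B3LYP-D3(BJ)/def2-TZVP unchanged and allow 0.5 kcal/mol, which covers eight cases of ten; the barriers themselves move at least twice as far: 2.6 kcal/mol in the median against 0.2 kcal/mol; these numbers leave aside how near either level comes to the truth.

For this pair the gap's move is 0.5 kcal/mol: within the 0.5 kcal/mol that covers eight cases of ten; and the order stands: the lower barrier is the tert-butyl member's at B3LYP-D3(BJ)/def2-SVP and at B3LYP-D3(BJ)/def2-TZVP.

How often such an estimate holds was counted on some computed cases of the class; for further cases it may hold less often.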